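Start with what you can read off the drawing, here for the 2-chlorophenyl member: `C[C:4](=O)[O:9]/[CH:7]=[CH:8]\[CH:6]=[N:3]\c1ccccc1Cl>>C[C:4](=O)[N:3](c1ccccc1Cl)/[CH:6]=[CH:8]\[CH:7]=[O:9]`. On the left, N3 carries a chlorinated aryl ring and is double-bonded to C6. C4 is the carbonyl carbon of an acetyl group, and O9 ties it to the chain that runs through C7 and C8 to C6. The 3-chlorophenyl member is drawn the same way: `C[C:4](=O)[O:9]/[CH:7]=[CH:8]\[CH:6]=[N:3]\c1cccc(Cl)c1>>C[C:4](=O)[N:3](c1cccc(Cl)c1)/[CH:6]=[CH:8]\[CH:7]=[O:9]`.

What has to happen in both? The acetyl group moves from O9 to N3: N3-C4 forms and O9-C4 breaks. Along the chain, C7-O9 rises to a double bond, C6-C8 rises to a double bond, N3-C6 drops to a single bond and C8-C7 drops to a single bond, giving an amide at one end and an aldehyde at the other.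

What differs between the two members? Only the place of the chlorine. In the 2-chlorophenyl member it stands on the ring carbon next to the one bound to N3; in the 3-chlorophenyl member one ring carbon lies between those two. Either way the chlorine sits on the group attached to N3, an atom that gains a bond, and on no reacting atom itself.

What would you predict from that alone? The forecaster reasoned that chlorine would pull on N3 in both members. It expected that pull to be stronger from the neighbouring position. It also expected the chlorine of the 2-chlorophenyl member to come close to the acetyl methyl group or the carbonyl oxygen as N3 binds C4. The forecaster concluded that the 3-chlorophenyl member should have the lower barrier. The forecaster guessed a size for the gap as well.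

Unless something else is named, an energy here is an electronic energy at ωB97M-V/def2-TZVP on geometries from B3LYP-D3(BJ)/def2-SVP in the gas phase, and a barrier is counted from the reactant at its lowest located minimum. The blind forecast that the 3-chlorophenyl member would have the lower barrier does not hold: the barrier in electronic energy above the reactant at its lowest located minimum at ωB97M-V/def2-TZVP//B3LYP-D3(BJ)/def2-SVP in the gas phase for the 2-chlorophenyl member, 14.7 kcal/mol, is lower than that for the 3-chlorophenyl member, 16.2 kcal/mol. How wide is the gap? The barrier in electronic energy above the reactant at its lowest located minimum at ωB97M-V/def2-TZVP//B3LYP-D3(BJ)/def2-SVP in the gas phase of the 2-chlorophenyl member lies 1.5 kcal/mol below that of the 3-chlorophenyl member. Turning to its size, the blind forecast of 1.5 kcal/mol for the gap by which the 3-chlorophenyl member would lie below the other, both barriers taken in electronic energy above the reactant at its lowest located minimum at ωB97M-V/def2-TZVP//B3LYP-D3(BJ)/def2-SVP in the gas phase, came out 3.0 kcal/mol too large.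

Now go to the two transition states and take the bonds one at a time. The changed ring sits on N3. The bond to ask about is N3-C4, then O9-C4, and then how evenly the bonds change. The bond orders are of Wiberg's kind, in the IAO basis, at B3LYP-D3(BJ)/def2-SVP. The two members are about the same in the N3-C4 distance, the O9-C4 distance, the mean share of their change in bond order that the two forming and breaking bonds have made and the synchronicity, all at the transition state.

Where does each step end? The reaction energy in electronic energy between the separate, relaxed molecules of the two sides at ωB97M-V/def2-TZVP//B3LYP-D3(BJ)/def2-SVP in the gas phase for the 3-chlorophenyl member, -0.6 kcal/mol, is higher than that for the 2-chlorophenyl member, -5.7 kcal/mol.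

And the barriers at the geometry's own level? The barrier in electronic energy above the reactant at its lowest located minimum at B3LYP-D3(BJ)/def2-SVP in the gas phase for the 2-chlorophenyl member, 11.9 kcal/mol, is lower than that for the 3-chlorophenyl member, 13.4 kcal/mol.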